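`CC(C)C/[C:7]([CH3:9])=[CH:8]/[CH:2]=[O:4]>>CC(C)C[C:7](=[CH2:9])/[CH:8]=[CH:2]\[OH:4]`

`CC/[C:7]([CH3:9])=[CH:8]/[CH:2]=[O:4]>>CC[C:7](=[CH2:9])/[CH:8]=[CH:2]\[OH:4]`

One class holds both reactions shown: taken from left to right as drawn, either one is a [1,5] sigmatropic shift of hydrogen from a methyl group, cis to the carbonyl group, to the oxygen of an enone or enal, giving a dienol.

Both reactions change the same atoms, labelled alike in the two drawings. The left-hand side of each is an open-chain enal: O4 is the carbonyl oxygen on C2, C2 is joined to C8, C8 is doubly bonded to C7, and C7 carries the methyl carbon C9, which holds H9. The right-hand side of each is a dienol with a hydroxyl group on C2. It has a new H9-O4 bond, and the H9-C9 bond is gone. C9-C7 rises to a double bond. C7-C8 drops to a single bond. C8-C2 rises to a double bond. C2-O4 drops to a single bond. The one changed group stands directly on C7, an atom whose bonds change, on both sides of each reaction: an isobutyl group in the isobutyl member, an ethyl group in the ethyl member.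

For both members the reaction energy is taken between the reactant and the product, each at its lowest located minimum, right-hand side less left-hand side; structures are not part of the comparison: reactants and products are those of B3LYP-D3(BJ)/def2-SVP, and so are the harmonic frequencies; lower means further towards the negative; at 1.0 kcal/mol or less apart, two reaction energies are too close to call; the reaction energies compared come from the single level B3LYP-D3(BJ)/def2-SVP, for the gas phase; each free energy is that of ideal gases at 1 atm and 298.15 K. Taken in electronic energy, the reaction energy is 12.0 kcal/mol in the isobutyl member's case and 10.7 kcal/mol in the ethyl member's: the ethyl member is lower in reaction energy by 1.3 kcal/mol. In free energy the isobutyl member shows a reaction energy of 13.4 kcal/mol, the ethyl member one of 11.7 kcal/mol; the difference comes to 1.7 kcal/mol, and the lower value belongs to the ethyl member. Run the ethyl member's reaction forwards and the isobutyl member's backwards, on paper: the energy of that exchange is the ethyl member's reaction energy less the isobutyl member's. Between electronic energy and free energy the shifts in reaction energy are +1.4 kcal/mol for the isobutyl member, +1.0 kcal/mol for the ethyl member; with its sign, the difference is -1.3 kcal/mol before and -1.7 kcal/mol after the change, 0.4 kcal/mol apart. For this class the count runs over 75 pairs, which draw on 67 reactions: a reaction energy shifts by 1.5 kcal/mol in the median, a difference by 0.3 kcal/mol (sizes only); eight in ten differences change by 0.5 kcal/mol at most; for the 44 pairs that can be ranked in electronic energy, the ranking in free energy is the same in 39, reversed in none and too close to call in 5; that count includes this pair. Given a further pair from this class, the difference in free energy can be put equal to the one in electronic energy, a rule that is off by 0.5 kcal/mol or less eight times out of ten; the lower member stays the lower in 39 of 44 pairs that can be ranked; the 0.3 kcal/mol of a difference compares with 1.5 kcal/mol for a reaction energy on its own: at least double; the accuracy of the harmonic treatment is not what these counts test. The rule, applied to this pair, misses by 0.4 kcal/mol, within the 0.5 kcal/mol allowed; the ethyl member stays the lower member, in electronic energy and in free energy.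

How often such an estimate holds was counted on some computed cases of the class; for further cases it may hold less often.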